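`CC[C:2]#[N+:6][N-:3]C.CC(=O)N[C:4](C)=[CH2:7]`

Take the ring of five reacting atoms at the saddle point of this step, C2, N6, N3, C4 and C7, and keep your eye on it while you read the reaction: `CC[C:2]#[N+:6][N-:3]C.CC(=O)N[C:4](C)=[CH2:7]>>CC[C:2]1=[N:6][N:3](C)[C@:4](C)(NC(C)=O)[CH2:7]1`.

The step drawn here, read from left to right, is a 1,3-dipolar cycloaddition of a nitrile imine to an alkene.

What can you read off the structures? On the left, C2 carries the ethyl group and is drawn with a triple bond to N6. N6 has a formal plus charge, and its neighbour N3, which bears the methyl group, has a formal minus charge. In the other partner, C4 carries a methyl group and the nitrogen of the amide group, and C7 is the methylene end of the double bond. Two bonds form: C2-C7 is a new bond, and N3-C4 is the other. C7-C4 drops to a single bond, and C2-N6 is drawn double on the right.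

The saddle point and the minima on both sides were optimised at B3LYP-D3(BJ)/def2-SVP, and every other level you meet here is a single point on those structures. How high is the barrier at each level? And how large is the gap between each level and the one that found the structures?

Here the level is B3LYP-D3(BJ)/def2-SVP in the gas phase, energies are told in electronic energy and a barrier is measured from the complex of the two partners, save where something else is named. Begin with the geometry's own level: the step has a barrier that comes to 15.7 kcal/mol above the complex of the two partners, in electronic energy at B3LYP-D3(BJ)/def2-SVP in the gas phase. What does the first single point say? There you find a barrier that comes to 16.2 kcal/mol above the complex of the two partners, in electronic energy at B3LYP/def2-SVP//B3LYP-D3(BJ)/def2-SVP in the gas phase. Next on your list stands a barrier that comes to 15.2 kcal/mol above the complex of the two partners, in electronic energy at B3LYP/6-31G(d)//B3LYP-D3(BJ)/def2-SVP in the gas phase. Then you meet a barrier that comes to 14.5 kcal/mol above the complex of the two partners, in electronic energy at PBE0-D3(BJ)/def2-TZVP//B3LYP-D3(BJ)/def2-SVP in the gas phase. The list closes with a barrier that comes to 18.4 kcal/mol above the complex of the two partners, in electronic energy at ωB97X-D/def2-SVP//B3LYP-D3(BJ)/def2-SVP in the gas phase.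

Now turn to the two ends of the path. What separates the minima, level by level? The geometry's own level has a -49.3 kcal/mol reaction energy between the minima at the two ends of the path, in electronic energy at B3LYP-D3(BJ)/def2-SVP in the gas phase. The first single point has a -47.5 kcal/mol reaction energy between the minima at the two ends of the path, in electronic energy at B3LYP/def2-SVP//B3LYP-D3(BJ)/def2-SVP in the gas phase. Beside it you can write a -48.9 kcal/mol reaction energy between the minima at the two ends of the path, in electronic energy at B3LYP/6-31G(d)//B3LYP-D3(BJ)/def2-SVP in the gas phase. Then comes a -56.1 kcal/mol reaction energy between the minima at the two ends of the path, in electronic energy at PBE0-D3(BJ)/def2-TZVP//B3LYP-D3(BJ)/def2-SVP in the gas phase. The list closes with a -59.1 kcal/mol reaction energy between the minima at the two ends of the path, in electronic energy at ωB97X-D/def2-SVP//B3LYP-D3(BJ)/def2-SVP in the gas phase.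

Back to the barrier, with the levels in the same order, each set against the geometry's own level. For the first single point, going from B3LYP-D3(BJ)/def2-SVP to B3LYP/def2-SVP//B3LYP-D3(BJ)/def2-SVP, in electronic energy in the gas phase, moves the barrier, counted from the complex of the two partners, by 0.5 kcal/mol: the two values count as about the same. For the next one, going from B3LYP-D3(BJ)/def2-SVP to B3LYP/6-31G(d)//B3LYP-D3(BJ)/def2-SVP, in electronic energy in the gas phase, moves the barrier, counted from the complex of the two partners, by 0.5 kcal/mol: the two values count as about the same. Turning to the third, going from B3LYP-D3(BJ)/def2-SVP to PBE0-D3(BJ)/def2-TZVP//B3LYP-D3(BJ)/def2-SVP, in electronic energy in the gas phase, lowers the barrier, counted from the complex of the two partners, by 1.2 kcal/mol. And for the level at the end of your list, going from B3LYP-D3(BJ)/def2-SVP to ωB97X-D/def2-SVP//B3LYP-D3(BJ)/def2-SVP, in electronic energy in the gas phase, raises the barrier, counted from the complex of the two partners, by 2.7 kcal/mol.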